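What do you see next to the reacting atoms in `FC(F)(F)O[c:4]1[n:10][n:8][cH:11][n:5][n:3]1`? C4 carries a trifluoromethoxy group through its oxygen, C11 carries a hydrogen, and the six-membered ring gives each of these two carbons two nitrogen neighbours: N3 and N10 at C4, N5 and N8 at C11. The partner is acetylene, `[CH:6]#[CH:1]`, with one hydrogen on each of C1 and C6. You can now read the whole step: `FC(F)(F)O[c:4]1[n:10][n:8][cH:11][n:5][n:3]1.[CH:6]#[CH:1]>>FC(F)(F)O[C@:4]12[N:10]=[N:8][C@H:11]([N:5]=[N:3]1)[CH:1]=[CH:6]2`. The step drawn here, read from left to right, is a Diels-Alder reaction of an azine with an alkyne. Which bonds form? C4-C6 and C11-C1 are the two new carbon-carbon bonds, and they link the alkyne to the two ring carbons that stand opposite each other. What happens to the bonds already there? C6-C1, a triple bond in the alkyne, is a double bond in the product. C4-N3, C4-N10, N5-C11 and N8-C11 each drop to a single bond, while N3-N5 and N10-N8 each rise to a double bond. What do you get? A bicyclic product, with C4 and C11 as bridgeheads joined by three bridges of two atoms each: N3 and N5, N10 and N8, C6 and C1. No structure was relaxed in a solvent model: each such model acts on the gas-phase geometries as they are; one level serves throughout, B3LYP-D3(BJ)/def2-SVP, and the energies are electronic; a barrier is counted from the separated molecules. From a conductor-like polarizable continuum model of acetonitrile to the SMD (solvation model based on density) continuum model of acetonitrile this step's barrier goes from 14.1 kcal/mol to 15.2 kcal/mol; the shift with the change of model is +1.1 kcal/mol. Across the 182 steps counted in this class, eight of ten shifts lie from +1.3 kcal/mol to +2.3 kcal/mol, around a median of +1.8 kcal/mol; this step is one of the counted; it lies below that span. When a further step of the class is taken up, add 1.8 kcal/mol to its barrier in the conductor-like model of acetonitrile to estimate the one in the SMD model of acetonitrile, plus or minus 0.5 kcal/mol, the farthest that the span runs from its median; the margin speaks of the shift alone and leaves open whether either model is right. This step's barrier by the rule is 14.1 kcal/mol plus 1.8 kcal/mol, which is 15.9 kcal/mol, beside 15.2 kcal/mol computed in the SMD model of acetonitrile; the gap, 0.7 kcal/mol, lies outside the margin; with nothing added the gap would be 1.1 kcal/mol.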